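Put yourself in the forecaster's seat, with nothing in front of you but two drawings. The forecaster thought at once of two groups trading places across one carbon-carbon bond. Here is the reactant with its labels, `C[O:8][C:4](C)(C)[C@@H:7](N)[CH2:3]N`, and here is the product, `C[O:8][C@@H:7](N)[C:4](C)(C)[CH2:3]N`. What has to happen? The methoxy oxygen O8 is bonded to C4, the carbon with the two methyl groups, and the aminomethyl carbon C3 is bonded to C7, the carbon that bears an amino group. In the product the two have swapped. C4-O8 breaks and C7-C3 breaks, while C7-O8 forms and C4-C3 forms. The bond between the two stationary carbons is drawn the same on both sides, and the reacting atoms close a ring of four atoms at the saddle point.

How did the reasoning go on from there? The forecaster reasoned that no acid and no outside partner takes part, so that the whole exchange would have to pass through that ring. It reasoned that two strong single bonds should both be partly broken at one moment. The amino group on C7 and the methyl groups on C4 were expected to give some help, but the forecaster judged that they could not remove the basic cost of such an exchange. A very costly climb was therefore expected. The forecaster argued that the two isomers should be of like stability, and it inferred that the saddle point would lie midway between them. Both breaking bonds were expected to be stretched, and the forecaster assumed that the carbon-oxygen bond would be the shorter of the two because it starts out shorter.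

Now you turn to the calculation, and you begin with geometry. Take the carbon-carbon bond that has to go. The optimised path starts with a C7-C3 distance of 1.54 Å at the reactant end of the path and reaches a C7-C3 distance of 2.22 Å at the transition state. On this distance, the forecast of 2.15 Å for C7-C3 came out 0.07 Å too short, which counts as a hit. And the carbon-oxygen bond? It sets out from a C4-O8 distance of 1.44 Å at the reactant end of the path, and the saddle point has a C4-O8 distance of 2.28 Å at the transition state. The forecast of 1.95 Å for C4-O8 came out 0.33 Å too short. The two new contacts at the same point are a C4-C3 distance of 2.26 Å and a C7-O8 distance of 2.42 Å.

How far has each bond come? A word on definitions before that: bond orders are Wiberg bond orders in the IAO basis and charges are IAO charges, at B3LYP-D3(BJ)/def2-SVP. For the two bonds being given up, C7-C3 has covered 71% of the way to its product bond order at the transition state, and C4-O8 has covered 85% of the way to its product bond order. For the two being made, C4-C3 has covered 29% of the way to its product bond order, and C7-O8 has covered 7% of the way to its product bond order. The oxygen in transit carries a charge of -0.41 e on O8 at the reactant end of the path and a charge of -0.71 e on O8 at the transition state. Over all of them, the four forming and breaking bonds have made 48% of their change in bond order on average. As to where the saddle point lies on the way, the blind forecast that the transition state would be central holds: the transition state is central.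

That leaves the height, and you need a convention for it: barriers are counted from the minimum at the reactant end of the path; unless something else is named they are given in electronic energy, in the gas phase, at M06-2X/def2-TZVP//B3LYP-D3(BJ)/def2-SVP. The two ends of the path are separated by a reaction energy in electronic energy between the minima at the two ends of the path at M06-2X/def2-TZVP//B3LYP-D3(BJ)/def2-SVP in the gas phase that comes to -3.5 kcal/mol. At this level, the product lies lower than the forecaster's guess of like stability would put it. How high is the climb? One functional returns a 79.5 kcal/mol barrier in electronic energy above the minimum at the reactant end of the path at B3LYP-D3(BJ)/def2-SVP in the gas phase. A second one returns an 88.0 kcal/mol barrier in electronic energy above the minimum at the reactant end of the path at ωB97M-V/def2-TZVP//B3LYP-D3(BJ)/def2-SVP in the gas phase. The third result is an 89.1 kcal/mol barrier in electronic energy above the minimum at the reactant end of the path at M06-2X/def2-TZVP//B3LYP-D3(BJ)/def2-SVP in the gas phase. Against that value, the blind forecast of 62.0 kcal/mol for the barrier in electronic energy above the minimum at the reactant end of the path at M06-2X/def2-TZVP//B3LYP-D3(BJ)/def2-SVP in the gas phase came out 27.1 kcal/mol too low.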